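What sits on the reacting atoms in `CC/[CH:4]=[CH:9]/[CH2:1][B:6](OC)OC>>CC[C@H:4]([CH:9]=[CH2:1])[B:6](OC)OC`? Boron B6 carries two methoxy groups and stands on the methylene end C1. C1 is joined to C9, and the C9-C4 double bond ends at C4, which bears an ethyl group. On the right, B6 stands on C4, and C1 is a terminal methylene end. Which bonds must change? B6-C4 forms and B6-C1 breaks, while C1-C9 rises to a double bond and C9-C4 drops to a single bond.

The step drawn here, read from left to right, is a 1,3-borotropic shift of an allylboron compound.

What has to be known next is the height of the step. The forecaster reasoned that the two alkoxy groups on boron would weaken its binding to the allyl pi system by lone-pair donation. It reasoned that the migrating boron would need a pseudo-trigonal bipyramidal arrangement that would cost energy. And the end of the step? The forecaster reasoned that turning a disubstituted alkene into a terminal one would cost alkene stability. It expected a stronger carbon-boron bond at the secondary carbon (a mistaken premise, as boron generally binds a secondary carbon more weakly than a primary one) and some branching to pay back part of that cost, with the product ending on the uphill side.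

Before any figure can mean something, its terms have to be fixed: unless something else is named, barriers are counted from the reactant at its lowest located minimum and given in electronic energy, in the gas phase, at ωB97M-V/def2-TZVP//B3LYP-D3(BJ)/def2-SVP. How high is the saddle point, then? The calculation finds a barrier of 38.5 kcal/mol in electronic energy above the reactant at its lowest located minimum at ωB97M-V/def2-TZVP//B3LYP-D3(BJ)/def2-SVP in the gas phase. The blind forecast of 25.0 kcal/mol for the barrier in electronic energy above the reactant at its lowest located minimum at ωB97M-V/def2-TZVP//B3LYP-D3(BJ)/def2-SVP in the gas phase was 13.5 kcal/mol too low.

Does the figure depend on the level? On the geometries optimised at B3LYP-D3(BJ)/def2-SVP, the saddle point's and those of the minima on both sides, the barrier in electronic energy above the reactant at its lowest located minimum in the gas phase comes to 40.1 kcal/mol at B3LYP-D3(BJ)/def2-SVP, 41.2 kcal/mol at B3LYP-D3(BJ)/6-31G(d), 36.8 kcal/mol at M06-2X/6-311+G(d,p), 35.1 kcal/mol at PBE0-D3(BJ)/def2-SVP and 38.5 kcal/mol at ωB97M-V/def2-TZVP. What shift does each bring against the level of the geometries? Set against B3LYP-D3(BJ)/def2-SVP, M06-2X/6-311+G(d,p)//B3LYP-D3(BJ)/def2-SVP lowers the barrier, counted from the reactant at its lowest located minimum, by 3.3 kcal/mol; both barriers are in electronic energy in the gas phase. A second functional can be set against the same reference: set against B3LYP-D3(BJ)/def2-SVP, PBE0-D3(BJ)/def2-SVP//B3LYP-D3(BJ)/def2-SVP lowers the barrier, counted from the reactant at its lowest located minimum, by 5.0 kcal/mol; both barriers are in electronic energy in the gas phase.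

The medium is the last variable to check. Going from the gas phase to a conductor-like polarizable continuum model of acetonitrile at B3LYP-D3(BJ)/def2-SVP, in electronic energy, lowers the barrier, counted from the reactant at its lowest located minimum, by 1.1 kcal/mol. With a second model of that solvent, going from the gas phase to the SMD (solvation model based on density) continuum model of acetonitrile at B3LYP-D3(BJ)/def2-SVP, in electronic energy, moves the barrier, counted from the reactant at its lowest located minimum, by 0.5 kcal/mol: the two values count as about the same. Then the other solvent: going from the gas phase to a conductor-like polarizable continuum model of toluene at B3LYP-D3(BJ)/def2-SVP, in electronic energy, moves the barrier, counted from the reactant at its lowest located minimum, by 0.6 kcal/mol: the two values count as about the same. And with its second model, going from the gas phase to the SMD (solvation model based on density) continuum model of toluene at B3LYP-D3(BJ)/def2-SVP, in electronic energy, moves the barrier, counted from the reactant at its lowest located minimum, by 0.1 kcal/mol: the two values count as about the same.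

Where does the step lead? The step comes with a reaction energy of 2.2 kcal/mol in electronic energy between the reactant and the product, each at its lowest located minimum at ωB97M-V/def2-TZVP//B3LYP-D3(BJ)/def2-SVP in the gas phase. The blind forecast of 3.0 kcal/mol for the reaction energy in electronic energy between the reactant and the product, each at its lowest located minimum at ωB97M-V/def2-TZVP//B3LYP-D3(BJ)/def2-SVP in the gas phase was 0.8 kcal/mol too high, which counts as a hit. The path carries a reaction energy of -2.9 kcal/mol in electronic energy between the minima at the two ends of the path at B3LYP-D3(BJ)/def2-SVP in the gas phase. The same path carries a reaction energy of -3.5 kcal/mol in electronic energy between the minima at the two ends of the path at ωB97M-V/def2-TZVP//B3LYP-D3(BJ)/def2-SVP in the gas phase.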